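`CC(=O)c1ccc([C@H:7]2[CH:1]=[CH:8][CH2:4][O:5][S@:9]2=O)cc1>>CC(=O)c1ccc(/[CH:7]=[CH:1]/[CH:8]=[CH2:4])cc1.O=[S:9]=[O:5]`

`C[Si](C)(C)C[C@@H:7]1[CH:1]=[CH:8][CH2:4][O:5][S@@:9]1=O>>C[Si](C)(C)C/[CH:7]=[CH:1]/[CH:8]=[CH2:4].O=[S:9]=[O:5]`

Read from left to right, both reactions drawn here are of one class: each is a retro-hetero-Diels-Alder loss of sulfur dioxide from a sultine to a diene.

Same in both: the reactant is a six-membered ring running C7, C1, C8, C4, O5, S9 and closed by a bond from S9 back to C7. C1 and C8 carry the ring's carbon-carbon double bond, C4 is a methylene, and S9 carries one further oxygen outside the ring. Two bonds break in both reactions: C7-S9 and C4-O5. The ring opens at these two places and comes apart into two molecules. The other drawn changes: C7-C1 rises to a double bond, C8-C4 rises to a double bond, C1-C8 drops to a single bond, and O5-S9 rises to a double bond.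

The one thing changed is the group on C7. C7 is one of the atoms that loses a bond, so the changed group sits directly on a reacting atom. In the 4-acetylphenyl member it is a benzene ring joined to C7 through one ring carbon, with an acetyl group para to C7. In the (trimethylsilyl)methyl member it is a methylene joined to C7, and that methylene carries a silicon atom with three methyl groups.

Products: sulfur dioxide in both, made of S9, O5 and the oxygen already on S9, plus a diene with the chain C7, C1, C8, C4. The diene ends in a methylene at C4, keeps the changed group on C7, and is drawn trans across its double bond between C7 and C1.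

Each structure is the one optimised at B3LYP-D3(BJ)/def2-SVP, whatever the level of its energy; both members' barriers are counted from the reactant at its lowest located minimum; the kind of energy and the medium stay the same throughout: electronic energy, in the gas phase; which barrier is the lower is said only for gaps over 1.0 kcal/mol.

The 4-acetylphenyl member comes to a barrier of 18.1 kcal/mol at B3LYP-D3(BJ)/def2-SVP, the (trimethylsilyl)methyl member to one of 19.8 kcal/mol: the two lie 1.7 kcal/mol apart, and the 4-acetylphenyl member has the lower barrier.

For the 4-acetylphenyl member the barrier at ωB97M-V/def2-TZVP is 23.9 kcal/mol, for the (trimethylsilyl)methyl member it is 26.7 kcal/mol: the two lie 2.8 kcal/mol apart, and the 4-acetylphenyl member has the lower barrier.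

From B3LYP-D3(BJ)/def2-SVP to ωB97M-V/def2-TZVP the 4-acetylphenyl member's barrier moves by +5.8 kcal/mol and the (trimethylsilyl)methyl member's by +6.9 kcal/mol; taken as the (trimethylsilyl)methyl member's barrier less the 4-acetylphenyl member's, the gap is +1.7 kcal/mol at B3LYP-D3(BJ)/def2-SVP and +2.8 kcal/mol at ωB97M-V/def2-TZVP, a move of 1.1 kcal/mol.

Taking the counted pairs of the class together, 240 pairs of 221 reactions, barriers move by 5.6 kcal/mol in the median, gaps by 0.4 kcal/mol, each taken without its sign; in eight of ten pairs the gap moves by 1.2 kcal/mol at most; among the 117 pairs with a called gap at B3LYP-D3(BJ)/def2-SVP the order is the same at ωB97M-V/def2-TZVP for 87, the other way round for 1 and too close to call for 29; the count takes in this pair too.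

When a further pair of the class is taken up, take the gap at B3LYP-D3(BJ)/def2-SVP as the estimate of the gap at ωB97M-V/def2-TZVP, usually to within 1.2 kcal/mol; a single barrier is another matter: its median move, 5.6 kcal/mol, is at least twice the gap's, 0.4 kcal/mol; the 1.2 kcal/mol comes from the spread of the gaps' moves and says nothing of the error of either level.

This pair's own move of the gap, 1.1 kcal/mol, lies within the 1.2 kcal/mol that covers eight cases of ten; and the order stands: the lower barrier is the 4-acetylphenyl member's at B3LYP-D3(BJ)/def2-SVP and at ωB97M-V/def2-TZVP.

How often such an estimate holds was counted on some computed cases of the class; for further cases it may hold less often.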